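`O=[C:6]=[C:1](F)F.CC[C:5]#[C:4]C1CCC1`

One group changes, and it stands on C4. In the cyclobutyl member the alkyne `CCC#CC1CCC1` carries a cyclobutyl group there; in the methoxymethyl member the alkyne `CCC#CCOC` carries a methoxymethyl group in that place. The other reactant, `O=C=C(F)F`, is the same in both.

Now, what happens to these molecules? Here is the cyclobutyl reaction as drawn: `O=[C:6]=[C:1](F)F.CC[C:5]#[C:4]C1CCC1>>CC[C:5]1=[C:4](C2CCC2)[C:6](=O)[C:1]1(F)F`. Follow the labels with me. C1 carries the two fluorine atoms, C6 carries the oxygen, and C5 carries the ethyl group. C1-C5 forms, and C6-C4 forms. C1-C6 drops to a single bond, and the triple bond C4-C5 is drawn as a double bond in the product. The product holds a new four-membered ring.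

So where does the change sit? Directly on an atom that gains a bond. The cyclobutyl group reaches C4 through a ring carbon, and the methoxymethyl group reaches it through a methylene carbon with an oxygen behind it.

That leaves you with some open questions. What happens to the barrier? How far has each new bond come in each member? What charge sits on C4, and where does each reaction end?

Take the barrier. Energies are given in electronic energy at ωB97M-V/def2-TZVP//B3LYP-D3(BJ)/def2-SVP in the gas phase and a barrier is counted from the complex of the two partners, unless something else is named. In the calculation, going from the cyclobutyl member to the methoxymethyl member raises the barrier in electronic energy above the complex of the two partners at ωB97M-V/def2-TZVP//B3LYP-D3(BJ)/def2-SVP in the gas phase by 1.1 kcal/mol, from 5.6 kcal/mol to 6.7 kcal/mol.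

Now turn to the transition states. By bond order is meant the Wiberg bond order in the IAO basis, by charge the IAO charge, at B3LYP-D3(BJ)/def2-SVP. Where on the path do they stand? The transition state is early in both members.

The changed group stands on C4. The bond to take up is C6-C4, and then C1-C5. How do these two compare in the cyclobutyl member? At the transition state of the cyclobutyl member, C1-C5 is less advanced than C6-C4. And in the methoxymethyl member? C6-C4 is further along than C1-C5 at the transition state of the methoxymethyl member.

Stay on the carbon that carries the change. What charge do you find there? The charge on C4 at the transition state of the cyclobutyl member, -0.01 e, is more positive than that at the transition state of the methoxymethyl member, -0.04 e.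

What about the other reacting atoms, and the progress of the bonds overall? The two members are about the same in the mean share of their change in bond order that the two forming bonds have made, the charge on C1, the charge on C6, the charge on C5 and the synchronicity, all at the transition state.

Where does each reaction end? The reaction energy in electronic energy between the minima at the two ends of the path at ωB97M-V/def2-TZVP//B3LYP-D3(BJ)/def2-SVP in the gas phase for the methoxymethyl member, -72.2 kcal/mol, is lower than that for the cyclobutyl member, -70.9 kcal/mol.

Now a second pair of barriers, for you to set beside the two you have just seen. The cyclobutyl member has a barrier of 4.3 kcal/mol in electronic energy above the complex of the two partners at B3LYP-D3(BJ)/def2-SVP in the gas phase for the cyclobutyl member, and the methoxymethyl member has a barrier of 4.7 kcal/mol in electronic energy above the complex of the two partners at B3LYP-D3(BJ)/def2-SVP in the gas phase for the methoxymethyl member.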